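A: The forecaster saw the two drawn structures, the list of changing bonds, the method and the medium. It saw no energy, no length and no bond order from the calculation.

B: Put the structures down before anything else.

A: The reactant is `[H]/N=[C:2](/C)[CH2:3][N:1]=[O:7]` and the product is `[H]/N=[C:2](/C)[N+:1]([O-:7])=[CH2:3]`. In the reactant C2 carries a methyl group and the imine nitrogen, and it is bonded to the methylene carbon C3. C3 is bonded to the nitroso nitrogen N1, and N1 is doubly bonded to O7. In the product C2 sits on N1, where C2-N1 forms, and C3-C2 breaks. As drawn, C3-N1 rises to a double bond and N1-O7 drops to a single bond, with a formal positive charge on N1 and a negative one on O7. The reacting atoms C2, C3 and N1 form a ring of three atoms at the transition state.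

B: How did the forecaster argue toward a barrier?

A: The forecaster pictured C2 bridging C3 and N1 at once. It reasoned that both partial bonds would be stretched in so small a ring. The forecaster thought that C2 would give up its bonding to C3 before it bonded well to N1, so it expected the shift to be costly.

B: And the two lengths?

A: The forecaster expected both partial bonds to be long and alike, with the breaking bond guessed as the longer of the two.

B: What of the look of the transition state?

A: The forecaster expected an energy release that would pull the bridged structure only slightly toward the reactant side, so it guessed a central transition state.

B: Then say whose numbers come next.

The RGD1 data set gives the saddle point and the energies: electronic energies at B3LYP-D3/TZVP in the gas phase, each side as the set optimised it. Ours, on the set's geometries, are the bond orders (Wiberg, IAO basis) and the IAO charges, at B3LYP-D3(BJ)/def2-SVP. The set assigned the saddle point to this reaction with a trained classifier, and it reports no path followed from it at a DFT level.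

A: I take the geometry of the bridge ahead of any energy. The optimised saddle point has C2-N1 at 1.98 Å at the transition state. For this forming bond, the forecast of 1.90 Å for C2-N1 came out 0.08 Å too short, which counts as a hit.

B: Now the bond between the two carbons.

A: The same structure shows C3-C2 at 2.14 Å. The forecast of 2.00 Å for C3-C2 came out 0.14 Å too short, which counts as a hit.

B: Lengths are one measure. What do the bond orders say of the bridge?

A: They come out as a C2-N1 bond order of 0.32 and a C3-C2 bond order of 0.34. The two bonds that only change order show a C3-N1 bond order of 1.37 and an N1-O7 bond order of 1.50.

B: How far has each of the forming and breaking bonds come?

A: In shares of the change, C2-N1 has made 35% of its change in bond order, and C3-C2 has made 64% of its change in bond order. At the transition state, C3-C2 is further along than C2-N1. The calculation also reports a synchronicity of 0.71 at the transition state.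

B: And the mean of the two?

A: On average the two forming and breaking bonds stand at 49% of their change in bond order at the transition state. On where the saddle point lies between the two sides, the blind forecast that the transition state would be central holds: the transition state is central.

B: That leaves the energies. Begin with the balance between the two sides.

A: The data set has a -6.3 kcal/mol reaction energy. For the way back it has a 46.9 kcal/mol reverse barrier above the product.

B: And the forward climb?

A: The saddle point stands at a barrier of 40.7 kcal/mol above the reactant. As to that height, the blind forecast of 42.0 kcal/mol for the barrier came out 1.3 kcal/mol too high, which counts as a hit.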